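`FC(F)(F)c1cccc([CH2:4][C:9](=[O:7])[N-:8][Br:5])c1`

Notes to self: one saddle point, several barriers.

N8 carries the negative charge and Br5. Next to it stands C9, a carbonyl carbon double-bonded to O7, and on the other side of C9 comes C4, a methylene joined to a benzene ring with a trifluoromethyl group meta to it. The step as drawn: `FC(F)(F)c1cccc([CH2:4][C:9](=[O:7])[N-:8][Br:5])c1>>FC(F)(F)c1cccc([CH2:4][N:8]=[C:9]=[O:7])c1.[Br-:5]`. The step drawn here, read from left to right, is a Hofmann rearrangement of an N-haloamide anion to an isocyanate and a halide ion.

Reading across the two sides, C4-C9 breaks, C4-N8 forms and N8-Br5 breaks, with Br5 leaving as an anion. C9-N8 rises to a double bond. How high is the climb to the saddle point that does all this? How much does that figure move with the kind of energy quoted, with the method, with the medium? And where does the step end up?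

Fix the reference for these notes: unless something else is named, an energy here is an electronic energy at ωB97M-V/def2-TZVP on geometries from B3LYP-D3(BJ)/ma-def2-SVP (with p functions on hydrogen) in a conductor-like polarizable continuum model of water, and a barrier is counted from the reactant at its lowest located minimum; the geometries were optimised in that medium too. For the climb to the saddle point, the calculation finds a barrier in electronic energy above the reactant at its lowest located minimum at ωB97M-V/def2-TZVP//B3LYP-D3(BJ)/ma-def2-SVP (with p functions on hydrogen) in a conductor-like polarizable continuum model of water that comes to 19.6 kcal/mol.

Now walk through the kinds of energy one at a time, keeping the same saddle point and the same reactant minimum. Zero-point energy comes in next, and the step shows a barrier in electronic energy with zero-point energy above the reactant at its lowest located minimum at ωB97M-V/def2-TZVP//B3LYP-D3(BJ)/ma-def2-SVP (with p functions on hydrogen) in a conductor-like polarizable continuum model of water that comes to 17.9 kcal/mol. Enthalpy is the next stop, with a barrier in enthalpy above the reactant at its lowest located minimum at ωB97M-V/def2-TZVP//B3LYP-D3(BJ)/ma-def2-SVP (with p functions on hydrogen) in a conductor-like polarizable continuum model of water that comes to 18.2 kcal/mol. Then comes free energy, where the step has a barrier in free energy (harmonic, 1 atm) above the reactant at its lowest located minimum at ωB97M-V/def2-TZVP//B3LYP-D3(BJ)/ma-def2-SVP (with p functions on hydrogen) in a conductor-like polarizable continuum model of water that comes to 17.4 kcal/mol.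

The treatment of low modes after Grimme gives each vibration an entropy between that of a harmonic oscillator and that of a free rotor, closer to the rotor the softer the vibration, while zero-point energy and enthalpy stay harmonic. With that treatment the step has a barrier in free energy (low modes after Grimme, 1 atm) above the reactant at its lowest located minimum at ωB97M-V/def2-TZVP//B3LYP-D3(BJ)/ma-def2-SVP (with p functions on hydrogen) in a conductor-like polarizable continuum model of water that comes to 17.5 kcal/mol.

The standard state is the final switch on the kind of energy. The harmonic treatment then carries a barrier in free energy (harmonic, 1 M) above the reactant at its lowest located minimum at ωB97M-V/def2-TZVP//B3LYP-D3(BJ)/ma-def2-SVP (with p functions on hydrogen) in a conductor-like polarizable continuum model of water that comes to 17.4 kcal/mol. The Grimme treatment carries a barrier in free energy (low modes after Grimme, 1 M) above the reactant at its lowest located minimum at ωB97M-V/def2-TZVP//B3LYP-D3(BJ)/ma-def2-SVP (with p functions on hydrogen) in a conductor-like polarizable continuum model of water that comes to 17.5 kcal/mol.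

Next question: the method. In the calculation, keeping the structures of the saddle point and of the minima on both sides as B3LYP-D3(BJ)/ma-def2-SVP (with p functions on hydrogen) gave them, the barrier in electronic energy above the reactant at its lowest located minimum in a conductor-like polarizable continuum model of water is 15.4 kcal/mol at B3LYP-D3(BJ)/ma-def2-SVP (with p functions on hydrogen), 13.8 kcal/mol at B3LYP-D3(BJ)/def2-TZVP, 19.0 kcal/mol at M06-2X/def2-TZVP, 17.6 kcal/mol at PBE0-D3(BJ)/def2-TZVP and 19.6 kcal/mol at ωB97M-V/def2-TZVP.

Final variable: the medium around the structures, three continuum media against none. Going from the gas phase to a conductor-like polarizable continuum model of dichloromethane at B3LYP-D3(BJ)/ma-def2-SVP (with p functions on hydrogen), both on the geometries optimised in a conductor-like polarizable continuum model of water, in electronic energy, lowers the barrier, counted from the reactant at its lowest located minimum, by 2.9 kcal/mol. Computed likewise, going from the gas phase to a conductor-like polarizable continuum model of acetonitrile at B3LYP-D3(BJ)/ma-def2-SVP (with p functions on hydrogen), both on the geometries optimised in a conductor-like polarizable continuum model of water, in electronic energy, lowers the barrier, counted from the reactant at its lowest located minimum, by 3.5 kcal/mol. And for the third medium, going from the gas phase to a conductor-like polarizable continuum model of water at B3LYP-D3(BJ)/ma-def2-SVP (with p functions on hydrogen), both on the geometries optimised in a conductor-like polarizable continuum model of water, in electronic energy, lowers the barrier, counted from the reactant at its lowest located minimum, by 3.7 kcal/mol.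

The step closes with a reaction energy of -40.0 kcal/mol in electronic energy between the minima at the two ends of the path at B3LYP-D3(BJ)/ma-def2-SVP (with p functions on hydrogen) in a conductor-like polarizable continuum model of water. Its two ends also show a reaction energy of -37.9 kcal/mol in electronic energy between the minima at the two ends of the path at ωB97M-V/def2-TZVP//B3LYP-D3(BJ)/ma-def2-SVP (with p functions on hydrogen) in a conductor-like polarizable continuum model of water.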